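`C[C@]1(c2ccc(F)cc2)C[C@@H:9]2[C:1](=O)[O:4][C@H:3]1[CH:2]=[CH:5]2`

A: C9-C1 and C3-O4 are the bonds to break in `C[C@]1(c2ccc(F)cc2)C[C@@H:9]2[C:1](=O)[O:4][C@H:3]1[CH:2]=[CH:5]2>>O=[C:1]=[O:4].C[C@]1(c2ccc(F)cc2)C[CH:9]=[CH:5][CH:2]=[CH:3]1`, and the new double bonds are C9-C5, C2-C3 and O4-C1.

B: Where do those atoms stand in the reactant, `C[C@]1(c2ccc(F)cc2)C[C@H]2C=C[C@@H]1OC2=O`?

A: C9 and C3 are the bridgeheads of a bicyclic lactone. Three bridges of two atoms each link them. The ester bridge runs from C9 through C1 and O4 to C3, the alkene bridge runs from C9 through C5 and C2 to C3, and the saturated bridge holds a methylene group on C9 and a quaternary carbon on C3.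

B: What does the quaternary carbon carry?

A: It carries a methyl group and a para-fluorophenyl group, and none of its bonds stands among those that change.

B: Which fragment leaves?

A: The ester bridge leaves whole. C1 keeps its carbonyl oxygen and takes on a second double bond to O4, which gives carbon dioxide, `O=C=O`.

B: And what stays behind?

A: The other two bridges stay joined through C9 and C3, and they form a six-membered ring, the diene `C[C@@]1(c2ccc(F)cc2)[CH:3]=[CH:2][CH:5]=[CH:9]C1`. Its double bonds are C9-C5 and C2-C3. C5-C2 drops to a single bond, and it links those two double bonds.

B: Do the stereocentres survive?

A: The quaternary carbon stays a stereocentre, while C9 and C3 each end as alkene carbons bearing one hydrogen.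

B: How high is the saddle point that links these two ends of the path?

A: No structure was relaxed in a solvent: each number there rests on single points at the gas-phase geometries and is set against the gas phase; energies are electronic, at B3LYP-D3(BJ)/def2-SVP, the barrier counted from the minimum at the reactant end of the path; 0.5 kcal/mol or less counts as about the same. For this step the calculation gives a barrier of 31.6 kcal/mol in the gas phase.

B: Acetonitrile lowers the barrier by 2.3 kcal/mol in the conductor-like model and lowers it by 1.8 kcal/mol in SMD.

A: Toluene lowers the barrier by 1.2 kcal/mol in the conductor-like model and lowers it by 0.8 kcal/mol in SMD.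

B: Acetonitrile leaves the barrier 1.1 kcal/mol below where toluene leaves it, both in the conductor-like model.

A: By charge is meant the IAO charge. The labelled atoms as drawn are the bridgeheads C9 and C3, the carbonyl carbon C1, the ester oxygen O4 and the alkene carbons C2 and C5, and at them C9-C1 and C3-O4 break, C9-C5, C2-C3 and O4-C1 gain double-bond character, and C5-C2 drops to a single bond.

B: The labelled atoms bear about as much charge, whatever its sign, at the transition state as at the reactant end of the path. In every 100 steps computed alike whose labelled atoms bear about as much charge, signs aside, at the transition state, acetonitrile in the conductor-like model lowers the barrier in 47, raises it in 18 and leaves it about the same in 35: this step belongs to the 47 with the lower barrier; in SMD acetonitrile lowers this step's barrier. B3LYP-D3(BJ)/def2-SVP puts this step's gas-phase barrier too low: on the same geometries ωB97M-V/def2-TZVP gives 38.8 kcal/mol.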